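`CO[c:1]1o[cH:5][cH:3][cH:8]1.FC[CH:4]=[O:2]`

Look at the structures before anything else. In the five-membered ring, C1 carries the methoxy group and is bonded to the ring oxygen. C5 stands on the other side of that oxygen and carries a hydrogen. In the partner, C4 is the aldehyde carbon: it carries the fluoromethyl group and a hydrogen, and it is double-bonded to O2.

Here is the step as drawn: `CO[c:1]1o[cH:5][cH:3][cH:8]1.FC[CH:4]=[O:2]>>CO[C@:1]12O[C@H:5]([CH:3]=[CH:8]1)[O:2][C@H:4]2CF`

As drawn, from left to right, this step is a hetero-Diels-Alder reaction of a diene with a heterodienophile.

What must change? C1-C4 forms and C5-O2 forms, so you have two new bonds. C4-O2 drops to a single bond, C1-C8 and C3-C5 each drop to a single bond, and C8-C3 rises to a double bond. At the saddle point the reacting atoms form a ring of six atoms, and its shape is exo.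

Where do the structures come from? The saddle point and the minima on both sides were optimised at B3LYP-D3(BJ)/def2-SVP, and every other level here is a single point on those geometries. That leaves you with open questions. How high is the barrier at each level? And how far does the number differ from one level to another?

Energies are given in electronic energy at B3LYP-D3(BJ)/def2-SVP in the gas phase and a barrier is counted from the separated molecules, unless something else is named.

Start with the geometry's own level, which gives a 20.2 kcal/mol barrier in electronic energy above the separated molecules at B3LYP-D3(BJ)/def2-SVP in the gas phase. Now take the other levels by name. The calculation next gives a 17.0 kcal/mol barrier in electronic energy above the separated molecules at PBE0-D3(BJ)/def2-SVP//B3LYP-D3(BJ)/def2-SVP in the gas phase. Beside it stands a 21.0 kcal/mol barrier in electronic energy above the separated molecules at PBE0-D3(BJ)/def2-TZVP//B3LYP-D3(BJ)/def2-SVP in the gas phase. Next comes a 22.3 kcal/mol barrier in electronic energy above the separated molecules at M06-2X/6-311+G(d,p)//B3LYP-D3(BJ)/def2-SVP in the gas phase. Then you have a 23.4 kcal/mol barrier in electronic energy above the separated molecules at ωB97M-V/def2-TZVP//B3LYP-D3(BJ)/def2-SVP in the gas phase. The last entry is a 25.0 kcal/mol barrier in electronic energy above the separated molecules at ωB97X-D/6-311+G(d,p)//B3LYP-D3(BJ)/def2-SVP in the gas phase.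

What about the two ends of the path? The geometry's own level has a reaction energy of 0.0 kcal/mol in electronic energy between the separate, relaxed molecules of the two sides at B3LYP-D3(BJ)/def2-SVP in the gas phase. In the same order of levels, you next find a reaction energy of -7.2 kcal/mol in electronic energy between the separate, relaxed molecules of the two sides at PBE0-D3(BJ)/def2-SVP//B3LYP-D3(BJ)/def2-SVP in the gas phase. Beside it stands a reaction energy of -3.3 kcal/mol in electronic energy between the separate, relaxed molecules of the two sides at PBE0-D3(BJ)/def2-TZVP//B3LYP-D3(BJ)/def2-SVP in the gas phase. Next comes a reaction energy of -3.5 kcal/mol in electronic energy between the separate, relaxed molecules of the two sides at M06-2X/6-311+G(d,p)//B3LYP-D3(BJ)/def2-SVP in the gas phase. Then you have a reaction energy of -3.6 kcal/mol in electronic energy between the separate, relaxed molecules of the two sides at ωB97M-V/def2-TZVP//B3LYP-D3(BJ)/def2-SVP in the gas phase. The last entry is a reaction energy of -0.5 kcal/mol in electronic energy between the separate, relaxed molecules of the two sides at ωB97X-D/6-311+G(d,p)//B3LYP-D3(BJ)/def2-SVP in the gas phase.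

Now return to the barrier and ask for each shift, level by level. What does the opening comparison give? Set against B3LYP-D3(BJ)/def2-SVP, PBE0-D3(BJ)/def2-SVP//B3LYP-D3(BJ)/def2-SVP lowers the barrier, counted from the separated molecules, by 3.2 kcal/mol; both barriers are in electronic energy in the gas phase. And the one beside it? Set against B3LYP-D3(BJ)/def2-SVP, PBE0-D3(BJ)/def2-TZVP//B3LYP-D3(BJ)/def2-SVP moves the barrier, counted from the separated molecules, by 0.8 kcal/mol: the two values count as about the same; both barriers are in electronic energy in the gas phase. What of the next level? Set against B3LYP-D3(BJ)/def2-SVP, M06-2X/6-311+G(d,p)//B3LYP-D3(BJ)/def2-SVP raises the barrier, counted from the separated molecules, by 2.1 kcal/mol; both barriers are in electronic energy in the gas phase. And the one behind that? Set against B3LYP-D3(BJ)/def2-SVP, ωB97M-V/def2-TZVP//B3LYP-D3(BJ)/def2-SVP raises the barrier, counted from the separated molecules, by 3.2 kcal/mol; both barriers are in electronic energy in the gas phase. What remains? Set against B3LYP-D3(BJ)/def2-SVP, ωB97X-D/6-311+G(d,p)//B3LYP-D3(BJ)/def2-SVP raises the barrier, counted from the separated molecules, by 4.8 kcal/mol; both barriers are in electronic energy in the gas phase.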